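`O=[N+]([O-])c1ccc([C:6]2=[CH:2][C:3](=O)[C@H:8]2Cl)cc1`

What becomes of this four-membered ring with the chlorine on it, and how much does its barrier depend on the way it is computed?

Start with what sits on the ring atoms C2, C3, C6 and C8 in the reaction as drawn: `O=[N+]([O-])c1ccc([C:6]2=[CH:2][C:3](=O)[C@H:8]2Cl)cc1>>O=[N+]([O-])c1ccc(/[C:6]([CH:2]=[C:3]=O)=[CH:8]/Cl)cc1`. As drawn, from left to right, this step is an electrocyclic ring opening of a cyclobutenone to a vinylketene.

C3 is the carbonyl carbon of the ring: it holds its oxygen by a double bond and has C2 and C8 as ring neighbours. C2 bears one hydrogen and shares the ring double bond with C6. C6 carries the aryl group, a benzene ring with a nitro group para to the point of attachment, drawn with a positive nitrogen and a negative oxygen. C8 is the one saturated ring carbon: it holds a hydrogen and a chlorine, lies between C3 and C6, and is a stereocentre, drawn as a single enantiomer. The chlorine therefore stands next to the carbonyl carbon, and the aryl group stands next to both C2 and C8.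

Set the two sides against each other, and four bonds change. C3-C8 breaks, and the four-membered ring is lost with it. C3-C2 rises to a double bond. C6-C8 rises to a double bond. C2-C6 drops to a single bond.

What is new in the product is an open chain: a ketene unit of oxygen, C3 and C2 in a row, attached through C2 to a carbon-carbon double bond that ends in C8, which bears hydrogen and chlorine. As drawn, that chlorine stands on the same side of the double bond as C2, opposite the aryl group on C6.

Electronic energies in the gas phase, barriers from the reactant at its lowest located minimum; both levels on geometries from B3LYP-D3(BJ)/def2-SVP. +0.6 kcal/mol: by so much this step's barrier moves from M06-2X/def2-TZVP, 33.9 kcal/mol, to ωB97M-V/def2-TZVP, 34.5 kcal/mol. That move has a median of +0.8 kcal/mol in its class (578 steps computed alike) and runs from +0.4 kcal/mol to +1.2 kcal/mol in eight of ten: this step lies inside that span. For a next step of this class computed alike: add the class's median to the barrier at M06-2X/def2-TZVP and allow for 0.4 kcal/mol: so near the sum came to the barrier at ωB97M-V/def2-TZVP in eight of ten or more of these steps. For this step the sum is 34.7 kcal/mol and the barrier at ωB97M-V/def2-TZVP 34.5 kcal/mol: 0.2 kcal/mol apart, within the allowance.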